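Look at what sits on the reacting atoms in this reaction: `COC(=O)[c:3]1[n:4][n:7][cH:10][n:11][n:9]1.c1csc([C:5]#[CH:6])c1>>COC(=O)[C@@:3]12[N:4]=[N:7][C@@H:10]([N:11]=[N:9]1)[C:5](c1cccs1)=[CH:6]2`. As drawn, from left to right, this step is a Diels-Alder reaction of an azine with an alkyne. What is the azine here? It is a six-membered ring of four nitrogens and two carbons, in which C3 and C10 are separated by N4 and N7 on one side and by N9 and N11 on the other. C3 carries a methyl ester group, and C10 carries a hydrogen. What about the alkyne? Its two carbons differ as well: C5 carries a thiophene ring, joined through the ring carbon next to sulfur, and C6 carries a hydrogen. Which end goes where? Two bonds form: C3-C6 joins the ester-bearing carbon to the hydrogen-bearing alkyne end, and C10-C5 joins the other ring carbon to the thiophene-bearing end. And the bonds already there? C6-C5 drops from a triple to a double bond. C3-N4, C3-N9, N7-C10 and N11-C10 each drop to a single bond, while N4-N7 and N9-N11 each rise to a double bond. What is new in the product? It has a bicyclic skeleton: C3 and C10 are now bridgeheads linked by three bridges of two atoms, and each of them bears four single bonds. On geometries from B3LYP-D3(BJ)/def2-SVP throughout: electronic energies in the gas phase, with barriers from the separated molecules. 16.5 kcal/mol at M06-2X/def2-TZVP, 15.7 kcal/mol at ωB97M-V/def2-TZVP: this step's barrier moves by -0.8 kcal/mol between the two. That move has a median of -0.2 kcal/mol in its class (182 steps computed alike) and runs from -0.7 kcal/mol to +0.2 kcal/mol in eight of ten: this step lies under the lower end of that span. The class's median move, -0.2 kcal/mol, is slight, and the allowance is what counts; for a next step computed alike, put the ωB97M-V/def2-TZVP barrier at the M06-2X/def2-TZVP barrier plus the class's median, allowance 0.5 kcal/mol: eight of ten or more of the steps counted came within the allowance. 0.8 kcal/mol is this step's miss with nothing added, 0.6 kcal/mol its miss with the median added (16.5 kcal/mol gives 16.3 kcal/mol, against 15.7 kcal/mol at ωB97M-V/def2-TZVP); the second is outside the allowance. This step is one of the 182 steps counted.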